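Which bonds change when `Oc1ccc([C@H:9]2[CH:3]=[CH:4][CH2:8]2)cc1>>Oc1ccc(/[CH:9]=[CH:3]/[CH:4]=[CH2:8])cc1` runs, and how high is the barrier of this step?

As drawn, from left to right, this step is an electrocyclic ring opening of a cyclobutene.

The bond that has to break is C9-C8. No two atoms join that were apart at the start: what has to be made are two double bonds out of bonds already present. C9-C3 rises to a double bond, C4-C8 rises to a double bond, and C3-C4 drops to a single bond.

Now look at the reactant. It is a phenol: a benzene ring with a hydroxyl group, and at the para position to that hydroxyl group a four-membered carbon ring is attached through C9. The atoms of that ring run C9, C3, C4, C8 and back to C9. C9 is a saturated carbon and a stereocentre; it bears one hydrogen, the hydroxyphenyl group and its two ring neighbours, C3 and C8. C3 and C4 are the two alkene carbons, each with one hydrogen. C8 is a methylene carbon, bonded to C4 and C9, and it carries two hydrogens. Of the four reacting atoms, C9 alone bears a group other than hydrogen. The hydroxyl group stands on the benzene ring, outside the set of reacting atoms.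

The product is an isomer of the reactant, a butadiene with the hydroxyphenyl group at one end. The four-membered ring is gone. C9 now bears the hydroxyphenyl group and one hydrogen on a double bond drawn trans, and C8 is a terminal methylene.

Electronic energies in the gas phase, barriers from the reactant at its lowest located minimum; both levels on geometries from B3LYP-D3(BJ)/def2-SVP. This step's barrier reads 29.7 kcal/mol at M06-2X/def2-TZVP and 30.6 kcal/mol at ωB97M-V/def2-TZVP, a move by +0.9 kcal/mol. In its class, 208 steps computed alike, the same change comes to +0.3 kcal/mol in the median and to between 0.0 kcal/mol and +0.9 kcal/mol in eight of ten: this step lies at the upper edge of that span. Between M06-2X/def2-TZVP and ωB97M-V/def2-TZVP the class's median move is small, +0.3 kcal/mol: on a next step of this class computed alike it is the allowance that counts: 0.6 kcal/mol around the barrier at M06-2X/def2-TZVP with the median added, as in eight of ten or more of these steps. This step's own sum, 30.0 kcal/mol, misses its barrier at ωB97M-V/def2-TZVP by 0.6 kcal/mol: within the allowance.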